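`C[c:7]1[n:8][n:5](C(F)(F)F)[c:9](=O)[o:2]1`

The drawn reactant is a five-membered ring of C7, N8, N5, C9 and O2, with a methyl group on C7 and an exocyclic oxygen on C9. In one member N5 carries a trifluoromethyl group, and the reaction reads `C[c:7]1[n:8][n:5](C(F)(F)F)[c:9](=O)[o:2]1>>C[C:7]#[N+:8][N-:5]C(F)(F)F.O=[C:9]=[O:2]`. Two bonds break, C7-O2 and N5-C9, and C9 leaves with its two oxygens as carbon dioxide. What remains is `C[C:7]#[N+:8][N-:5]C(F)(F)F`, with a formal negative charge on N5. The other member, `C[c:7]1[n:8][n:5](-c2ccc(Cl)cc2)[c:9](=O)[o:2]1`, is the same ring with a 4-chlorophenyl group on N5. That group is the one change. It sits directly on N5, an atom at one end of a breaking bond.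

The forecaster reasoned that negative charge should already gather on N5 at the transition state. It expected the 4-chlorophenyl ring to conjugate with that charge. It argued that this delocalization would help the transition state far more than the reactant. The trifluoromethyl group was thought to work by induction alone. The forecaster expected the conjugation to outweigh that inductive pull. It concluded that the 4-chlorophenyl member would have the lower barrier, and it guessed a definite size for the gap.

Barriers are counted from the reactant at its lowest located minimum; unless something else is named they are given in electronic energy, in the gas phase, at ωB97M-V/def2-TZVP//B3LYP-D3(BJ)/def2-SVP. On the order of the two members, the blind forecast that the 4-chlorophenyl member would have the lower barrier does not hold: the barrier in electronic energy above the reactant at its lowest located minimum at ωB97M-V/def2-TZVP//B3LYP-D3(BJ)/def2-SVP in the gas phase for the trifluoromethyl member, 54.4 kcal/mol, is lower than that for the 4-chlorophenyl member, 59.8 kcal/mol. The blind forecast of 3.0 kcal/mol for the gap by which the 4-chlorophenyl member would lie below the other, both barriers taken in electronic energy above the reactant at its lowest located minimum at ωB97M-V/def2-TZVP//B3LYP-D3(BJ)/def2-SVP in the gas phase, came out 8.4 kcal/mol too large. In the calculation, the barrier in electronic energy above the reactant at its lowest located minimum at ωB97M-V/def2-TZVP//B3LYP-D3(BJ)/def2-SVP in the gas phase of the trifluoromethyl member lies 5.4 kcal/mol below that of the 4-chlorophenyl member.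

The transition states can now be read bond by bond. The bond orders are of Wiberg's kind, in the IAO basis, at B3LYP-D3(BJ)/def2-SVP. The group stands at one end of N5-C9, and that bond comes up next. In the optimised structures, N5-C9 at the transition state of the trifluoromethyl member, 1.87 Å, is longer than that bond at the transition state of the 4-chlorophenyl member, 1.77 Å. The share of its change in bond order that N5-C9 has made at the transition state of the trifluoromethyl member, 60%, is larger than that at the transition state of the 4-chlorophenyl member, 54%.

The other breaking bond, C7-O2, joins the two atoms that stand two bonds away from N5. Its distance in the two structures is a separate question: C7-O2 at the transition state of the trifluoromethyl member, 2.17 Å, is shorter than that bond at the transition state of the 4-chlorophenyl member, 2.29 Å. C7-O2 has covered 81% of the way to its product bond order at the transition state of the trifluoromethyl member, and C7-O2 has covered 86% of the way to its product bond order at the transition state of the 4-chlorophenyl member. Within the chlorinated member the two breaking bonds can be set against each other: at the transition state of the 4-chlorophenyl member, C7-O2 is further along than N5-C9. As for the place on the path, the transition state is late in both members.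

Where the step ends, the reaction energy in electronic energy between the separate, relaxed molecules of the two sides at ωB97M-V/def2-TZVP//B3LYP-D3(BJ)/def2-SVP in the gas phase for the 4-chlorophenyl member, 48.9 kcal/mol, is higher than that for the trifluoromethyl member, 37.8 kcal/mol. Back at the barriers, the barrier in electronic energy above the reactant at its lowest located minimum at B3LYP-D3(BJ)/def2-SVP in the gas phase for the trifluoromethyl member, 50.2 kcal/mol, is lower than that for the 4-chlorophenyl member, 54.1 kcal/mol.

Does the N5-C9 distance at the transition state go along with the barrier here?

In this pair the lower barrier in electronic energy above the reactant at its lowest located minimum at ωB97M-V/def2-TZVP//B3LYP-D3(BJ)/def2-SVP in the gas phase goes with the longer N5-C9 distance at the transition state.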